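`N#Cc1cccc([C:3]2=[CH:4][CH2:5][C:2](=O)[O:1][CH2:8]2)c1`

Two bonds have to break in this step: C5-C2 and C8-O1. No new bond joins atoms that were apart. Instead, C5-C4 rises to a double bond, C3-C8 rises to a double bond, O1-C2 rises to a double bond, and C4-C3 drops to a single bond. The six-membered ring of `N#Cc1cccc(C2=CCC(=O)OC2)c1` comes apart into `C=CC(=C)c1cccc(C#N)c1` and `O=C=O`.

A sceptic wants to know what is meant before accepting any height for this ring opening. One saddle point lies between the reactant and the products, yet how many numbers can stand for its height? What kind of energy is being quoted, and from which point is it counted? Which method was applied, and to which geometry? If the method is exchanged while the geometries stay, what becomes of the number?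

A convention has to be fixed: unless something else is named, an energy here is an electronic energy at ωB97M-V/def2-TZVP on geometries from B3LYP-D3(BJ)/def2-SVP in the gas phase, and a barrier is counted from the reactant at its lowest located minimum. On that footing, the ring opening carries a barrier of 46.4 kcal/mol in electronic energy above the reactant at its lowest located minimum at ωB97M-V/def2-TZVP//B3LYP-D3(BJ)/def2-SVP in the gas phase.

Does that figure belong to the saddle point alone, or also to the method that produced it? Answering this takes several methods applied to one set of structures. For this ring opening, the barrier in electronic energy above the reactant at its lowest located minimum in the gas phase, always with the saddle point and the minima on both sides as optimised at B3LYP-D3(BJ)/def2-SVP, comes to 41.5 kcal/mol at B3LYP-D3(BJ)/def2-SVP, 41.1 kcal/mol at B3LYP/6-31G(d), 48.8 kcal/mol at ωB97X-D/def2-SVP and 46.4 kcal/mol at ωB97M-V/def2-TZVP.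

How far does each method stand from the one that supplied the geometries? That method serves as the yardstick for a shift. In electronic energy in the gas phase, the change from B3LYP-D3(BJ)/def2-SVP to B3LYP/6-31G(d)//B3LYP-D3(BJ)/def2-SVP moves the barrier, counted from the reactant at its lowest located minimum, by 0.4 kcal/mol, which counts as about the same. One further shift remains to be asked about. In electronic energy in the gas phase, the change from B3LYP-D3(BJ)/def2-SVP to ωB97X-D/def2-SVP//B3LYP-D3(BJ)/def2-SVP raises the barrier, counted from the reactant at its lowest located minimum, by 7.4 kcal/mol.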